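`C=C[N:9]=[N+:4]=[N-:1].CC[C:5](C)=[CH2:8]>>C=C[N:9]1[N:4]=[N:1][CH2:8][C@:5]1(C)CC` shows an azide group on a vinyl carbon meeting a terminal alkene whose inner carbon bears a methyl and an ethyl group. Which nitrogen of the azide group changes its charge most toward negative on the way to the transition state? In the drawing N9-C5 forms and N1-C8 forms, and a ring of five atoms closes.

In the names used from here on, partner A is `C=C[N:9]=[N+:4]=[N-:1]`, which bears N1, N4 and N9, and partner B is `[CH2:8]=[C:5](C)CC`, which bears C5 and C8. For the azide and the alkene, where the path begins, the two partners lie side by side in one complex.

Atom by atom, the IAO charge, at B3LYP-D3(BJ)/def2-SVP, in e at the reactant end of the path, then at the transition state, then at the product end: N9 -0.26, -0.20, -0.07; N4 0.34, 0.18, -0.02; N1 -0.16, -0.15, -0.18; C5 0.04, 0.09, 0.11; C8 -0.33, -0.30, -0.17.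

N4 is the central nitrogen of the azide group, drawn with the positive formal charge between N9 and N1; the largest shift toward negative charge among the labelled atoms on the way to the transition state is N4's: 0.16 e. Of the whole shift in charge on the labelled atoms the larger part lies after the transition state.

Once more in the order reactant end of the path, transition state, product end, the bonds that change have these Wiberg orders (IAO basis, at B3LYP-D3(BJ)/def2-SVP): N9-C5 0.00, 0.27, 0.93; N1-C8 0.00, 0.39, 1.00; N9-N4 1.49, 1.38, 1.15; C5-C8 1.91, 1.52, 0.97; N4-N1 2.34, 2.08, 1.80.

A synchronicity of 1 would mean that the bonds that form or break (N9-C5 and N1-C8) have all gone through the same share of their change in bond order at the transition state; it is 0.85, and the bonds that only change their order are not counted in it. The azide group is drawn as a chain of three nitrogens in partner A and as part of the ring in the product, and the alkene carbons of partner B each take on a new bond to nitrogen; to reach its shape at the transition state partner A needs 22.0 kcal/mol of electronic energy and partner B 8.1 kcal/mol at B3LYP-D3(BJ)/def2-SVP in the gas phase: the larger part of the distortion is partner A's. Across the forming bonds N9-C5 and N1-C8 the calculation finds an electronic interaction energy of -16.5 kcal/mol between the two distorted partners at the transition state at B3LYP-D3(BJ)/def2-SVP in the gas phase. The Wiberg orders of an atom's own changing bonds, summed at the reactant end of the path, then at the transition state, then at the product end: N4 (N9-N4 and N4-N1): 3.83, 3.46, 2.95, with a value at the transition state that is neither its lowest nor its highest by as much as 0.10. For the closure of the ring by N9-C5 and N1-C8 the computed result is a barrier in electronic energy above the separated molecules at ωB97M-V/def2-TZVP//B3LYP-D3(BJ)/def2-SVP in the gas phase that comes to 20.6 kcal/mol.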